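Here is the reaction as drawn, and I want you to begin with the groups on the reacting atoms: `CC[C:3](=[O:9])/[C:6](Cl)=[C:4](/C)[O:8][SiH:2](C)C>>CC/[C:3]([O:9][SiH:2](C)C)=[C:6](\Cl)[C:4](C)=[O:8]`. Take the left-hand structure. C3 is a carbonyl carbon: it carries an ethyl group and a double bond to O9. Beside it stands C6, which carries a chlorine and a double bond to C4. C4 carries a methyl group and O8, and O8 carries the silicon Si2. What is on the silicon? One hydrogen and two methyl groups. Now walk along the chain from O8 to O9: you pass C4, C6 and C3, three carbons with an oxygen at each end. The silyl group stands on one end of that chain, and the other end is a carbonyl oxygen.

Now the right-hand structure. Where is the silicon? On O9. C3 still carries its ethyl group, and it now has a double bond to C6, which still carries the chlorine. C4 still carries its methyl group, and O8 is now a carbonyl oxygen. What must change, then? One bond forms and one breaks: O9-Si2 forms, and O8-Si2 breaks. The other four bonds keep their atoms and change order: C3-C6 rises to a double bond, C4-O8 rises to a double bond, O9-C3 drops to a single bond and C6-C4 drops to a single bond. Does any carbon leave the chain? No: the carbon skeleton is the same on both sides, and so is the place of the chlorine. Is the product the reactant over again? No: the silyl oxygen now stands on the carbon with the ethyl group, and the carbonyl sits on the carbon with the methyl group.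

Each number in a solvent rests on single points at the gas-phase geometries, in electronic energy at B3LYP-D3(BJ)/def2-SVP, and is set against the gas phase; the barrier is counted from the minimum at the reactant end of the path; up to 0.5 kcal/mol counts as about the same. The calculation finds a barrier of 6.8 kcal/mol in the gas phase. The conductor-like model lowers the barrier by 0.6 kcal/mol in acetonitrile and lowers it by 0.3 kcal/mol in toluene: the second counts as about the same as in the gas phase. SMD lowers the barrier by 0.9 kcal/mol in acetonitrile and lowers it by 0.4 kcal/mol in toluene: the second counts as about the same as in the gas phase. Which of the two continuum models is used, the conductor-like one or SMD, moves the barrier by no more than 0.5 kcal/mol for either solvent. The charges are IAO charges. The labelled atoms are the silicon Si2, the carbons C3, C4 and C6, and the oxygens O8 and O9, and at them O9-Si2 forms, O8-Si2 breaks, C3-C6 and C4-O8 each rise to a double bond, and O9-C3 and C6-C4 each drop to a single bond. The labelled atoms bear about as much charge, whatever its sign, at the transition state as at the reactant end of the path. Take 100 steps computed alike whose labelled atoms bear about as much charge, signs aside, at the transition state: acetonitrile in the conductor-like model lowers the barrier in 51 of them, leaves it about the same in 33 and raises it in 16; this step is among the 51 with the lower barrier; in SMD acetonitrile lowers this step's barrier.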